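The forecaster thought first of the saturated bridge in the drawing. The step in question is this: `C[C:5]1=[C:11](C#N)[C@@H:6]2[C:7](Cl)=[CH:2][C@H:9]1[CH2:10][CH2:8]2>>C[c:5]1[cH:9][cH:2][c:7](Cl)[cH:6][c:11]1C#N.[CH2:8]=[CH2:10]`. As drawn, from left to right, this step is a retro-Diels-Alder loss of an alkene from a bicyclooctadiene to an arene.

Reading the left side the way one reads any bicyclic drawing, start from the two bridgehead carbons, C6 and C9. Three bridges of two carbons each join them. One bridge runs through C11 and C5 with a double bond between them; C11 carries the cyano group and C5 carries the methyl group. Another runs through C7 and C2, again with a double bond, and C7 carries the chlorine. The third bridge is saturated, with C8 attached to C6 and C10 attached to C9. The drawing says that C9-C10 and C6-C8 break. The two carbons of that saturated bridge leave as `[CH2:8]=[CH2:10]`. C8-C10 rises to a double bond. The six carbons left behind make up the benzene ring of `Cc1ccc(Cl)cc1C#N`.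

The forecaster reasoned that the substituents all sat on the ring that would become the arene. It thought that the cyano group and the chlorine would pull on electrons and that the methyl group would push only mildly. The forecaster reasoned that none of them sat on a breaking bond, so their effect on the barrier should be modest. The barrier should then lie close to that of the unsubstituted parent skeleton.

For the two lengths, the forecaster reasoned that the answer would lie in which carbon could better carry developing radical character. Stretching C9-C10 would put that character on C9. The forecaster thought C9 well served through C5 toward the cyano group on C11 and through C2 toward the chlorine on C7. Stretching C6-C8 would put the character on C6, and the forecaster judged the partners C5 and C2 less able to help. C9-C10 should therefore be the longer bond at the transition state, with C6-C8 somewhat shorter. Both should look like carbon-carbon bonds that are partly broken.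

The forecaster pictured both bonds stretched well beyond a single bond yet far from separated. It expected the ring to be only partly flattened. The forecaster concluded that the transition state would sit roughly midway and be central.

Now for the calculation, beginning with the energy. Unless something else is named, barriers are counted from the reactant at its lowest located minimum and given in electronic energy, in the gas phase, at ωB97M-V/def2-TZVP//B3LYP-D3(BJ)/def2-SVP. The climb comes out as a barrier of 37.6 kcal/mol at ωB97M-V/def2-TZVP//B3LYP-D3(BJ)/def2-SVP in the gas phase, in electronic energy, above the reactant at its lowest located minimum. The blind forecast of 37.0 kcal/mol for the barrier in electronic energy above the reactant at its lowest located minimum at ωB97M-V/def2-TZVP//B3LYP-D3(BJ)/def2-SVP in the gas phase came out 0.6 kcal/mol too low, which counts as a hit. The balance of the step stands at a reaction energy of 6.6 kcal/mol at ωB97M-V/def2-TZVP//B3LYP-D3(BJ)/def2-SVP in the gas phase, in electronic energy, between the separate, relaxed molecules of the two sides.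

Next, the geometry of the two bonds that have to go. The starting structure has C9-C10 at 1.57 Å at the reactant end of the path and C6-C8 at 1.57 Å. Following the path upward, the optimised structure shows C9-C10 at 2.16 Å at the transition state. The forecast of 2.27 Å for C9-C10 came out 0.11 Å too long, which counts as a hit. The bond at the other bridgehead comes out with C6-C8 at 2.08 Å. The forecast of 2.15 Å for C6-C8 came out 0.07 Å too long, which counts as a hit. Side by side, C9-C10 at the transition state, 2.16 Å, is longer than C6-C8, 2.08 Å.

Lengths alone leave open how much bonding remains, and for that a measure is needed: by bond order is meant the Wiberg bond order in the IAO basis, by charge the IAO charge, at B3LYP-D3(BJ)/def2-SVP. The bond order of C9-C10 at the transition state, 0.44, and that of C6-C8, 0.48, are about the same. The leaving bridge itself shows a C8-C10 bond order of 1.44 at the transition state. Around bridgehead C9, the ring bonds drawn single show a C9-C2 bond order of 1.23 and a C9-C5 bond order of 1.20. Around bridgehead C6, the matching pair shows a C7-C6 bond order of 1.20 and a C6-C11 bond order of 1.15. The two ring bonds drawn double show a C2-C7 bond order of 1.60 and a C11-C5 bond order of 1.52.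

The departing carbons can also be followed by charge. The path starts with C8 with a charge of -0.23 e at the reactant end of the path and reaches C8 with a charge of -0.27 e at the transition state. Its neighbour starts with C10 with a charge of -0.23 e at the reactant end of the path and reaches C10 with a charge of -0.27 e at the transition state.

The structure at the top of the climb has a single imaginary frequency of 543i cm-1. Of the stretching of the two breaking bonds in the imaginary mode, C9-C10 makes up 44%, and of the stretching of the two breaking bonds in the imaginary mode, C6-C8 makes up 56%. Along the path the bonds change in one stage. The two breaking bonds keep company with a synchronicity of 0.96 at the transition state.

That leaves the question of where the top of the climb sits between the two ends. C9-C10 has covered 54% of the way to its product bond order at the transition state, and C6-C8 has covered 50% of the way to its product bond order. On average the two breaking bonds stand at 52% of their change in bond order. The blind forecast that the transition state would be central holds: this is a central transition state.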